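`C[c:8]1[n:10][cH:1][cH:2][n:6][n:9]1.C[C:7](C)=[CH2:4]>>C[C@:8]12[N:10]=[CH:1][C@H:2]([N:6]=[N:9]1)[C:7](C)(C)[CH2:4]2`

`C[c:8]1[n:10][cH:1][cH:2][n:6][n:9]1.C[C:7](CO)=[CH2:4]>>C[C@:8]12[N:10]=[CH:1][C@H:2]([N:6]=[N:9]1)[C@@:7](C)(CO)[CH2:4]2`

One class holds both reactions shown: taken from left to right as drawn, either one is a Diels-Alder reaction of an azine with an alkene or allene.

Both reactions start from the same azine, a six-membered ring that runs C8, N10, C1, C2, N6, N9 and back to C8, with a methyl group on C8. Both join it to an alkene whose double bond is C4-C7, with C4 a methylene end. The right-hand side of each is one bicyclic molecule with C8 and C2 as bridgeheads. Two bonds form, the same two in both reactions: C8-C4 and C2-C7. No atom leaves, and no link between two atoms is gone. C4-C7 drops to a single bond and becomes one of three bridges between C8 and C2; N9-N6 and N10-C1 are the other two. On the right-hand side, those two are double bonds, while C8-N9, N6-C2, C8-N10 and C1-C2 are single.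

The one change of group is on C7. In the methyl member, the alkene carries two methyl groups on C7; in the hydroxymethyl member, one of these is a hydroxymethyl group. On the left-hand side, that group sits on C7, an alkene carbon and an atom whose bonds change. On the right-hand side, it sits on the same atom, now bonded to C2, with its oxygen one carbon away from C7.

What is compared throughout is the electronic reaction energy in the gas phase; a difference of 1.0 kcal/mol or less is too close to call; above that, the lower reaction energy is the more negative or less positive one; either member's reaction energy is a difference between the separate, relaxed molecules of the two sides: right-hand side less left-hand side; the four numbers rest on the structures optimised at B3LYP-D3(BJ)/def2-SVP.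

At B3LYP/def2-SVP, -2.1 kcal/mol is computed as the reaction energy of the methyl member, -2.6 kcal/mol as that of the hydroxymethyl member; neither is named as the lower, since 0.5 kcal/mol is too close to call.

Taken at B3LYP-D3(BJ)/def2-SVP, the reaction energy is -12.5 kcal/mol in the methyl member's case and -13.7 kcal/mol in the hydroxymethyl member's: a difference of 1.2 kcal/mol, and the hydroxymethyl member lies lower.

The difference, the hydroxymethyl member's reaction energy less the methyl member's, is itself a reaction energy: that of a formal exchange, the hydroxymethyl member's reaction run forwards and the methyl member's run backwards.

The methyl member's reaction energy shifts by -10.4 kcal/mol between B3LYP/def2-SVP and B3LYP-D3(BJ)/def2-SVP; the hydroxymethyl member's shifts by -11.1 kcal/mol; that takes the difference from -0.5 kcal/mol to -1.2 kcal/mol: a change of 0.7 kcal/mol.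

The count for this class covers 319 pairs built from 277 reactions: this change of level shifts a reaction energy by 10.3 kcal/mol and the difference within a pair by 1.0 kcal/mol, median sizes; in eight pairs out of ten the difference changes by at most 2.0 kcal/mol; for the 261 pairs that can be ranked at B3LYP/def2-SVP, the ranking at B3LYP-D3(BJ)/def2-SVP is the same in 209, reversed in 1 and too close to call in 51; the pairs counted for the class include this pair.

For one more pair from the class, estimate the difference at B3LYP-D3(BJ)/def2-SVP by the one at B3LYP/def2-SVP; eight times out of ten the two lie within 2.0 kcal/mol; of the 261 ranked pairs the ranking survives in 209; single reaction energies are shifted at least twice as much, 10.3 kcal/mol against 1.0 kcal/mol in the median; agreement between the two settings is counted; the accuracy of either level is a separate matter.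

This pair's own difference changes by 0.7 kcal/mol between the two settings, within the rule's 2.0 kcal/mol; no ranking can be given at B3LYP/def2-SVP; at B3LYP-D3(BJ)/def2-SVP the hydroxymethyl member is the lower.

How often such an estimate holds was counted on some computed cases of the class; for further cases it may hold less often.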